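`O=[C:4]1[CH2:1][C@@:3](C2CCC2)(C(F)(F)F)[O:5]1`

Notes to self, starting with what sits where. C3 is a quaternary carbon: it carries a trifluoromethyl group and a cyclobutyl group, and its other two bonds go to the ring oxygen O5 and the methylene carbon C1. C4 is the carbonyl carbon, bonded to C1 and to O5 and carrying the exocyclic oxygen. So C1, C3, O5 and C4 make up a four-membered ring, and C1 has nothing on it but its two hydrogens. The cyclobutyl group is a second four-membered ring, and none of its bonds are on the list of changes.

Here is the step as drawn: `O=[C:4]1[CH2:1][C@@:3](C2CCC2)(C(F)(F)F)[O:5]1>>O=[C:4]=[CH2:1].FC(F)(F)[C:3](C1CCC1)=[O:5]`.

As drawn, from left to right, this step is a [2+2] cycloreversion of a beta-lactone to a ketene and a carbonyl compound.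

Reading the two sides against each other: C1-C3 breaks and O5-C4 breaks. C1-C4 rises to a double bond and C3-O5 rises to a double bond. On the right, C1 and C4 sit in ketene with the exocyclic oxygen still on C4. C3 is now the carbonyl carbon of a ketone that keeps both the trifluoromethyl group and the cyclobutyl group.

What would one expect from these structures alone? The forecaster reasoned that two ring bonds would have to be broken on the way up. It thought that the new pi bonds would develop only once the ring was well opened. The forecaster inferred a value for the barrier from this. The step should be endothermic on the electronic surface, and that should place the transition state late on the path.

For the sequence, the forecaster looked at the groups on C3. It argued that breaking C1-C3 first would put a developing positive charge on C3 beside the trifluoromethyl group, and that this would be unfavourable. The forecaster reasoned that breaking O5-C4 first would put negative character on O5. That charge should be stabilized by the trifluoromethyl group on C3. C4 should then take on acylium-like character with help from its own carbonyl oxygen. The forecaster expected O5-C4 to stretch ahead of C1-C3. The forecaster expected no intermediate all the same. The polarization would be partial, and the two cleavages would merge into one continuous descent from a single transition state.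

Now the path, from the reactant end onward. The level is B3LYP-D3(BJ)/def2-SVP in the gas phase and the energies are given in electronic energy, unless something else is named; a barrier is counted from the minimum at the reactant end of the path. Bond orders are Wiberg bond orders in the IAO basis. The two bonds to watch are C1-C3 and O5-C4, and the place to begin is close to the reactant end. 1% into the stretch of the path in which the bonds change, the electronic energy at B3LYP-D3(BJ)/def2-SVP in the gas phase stands at 15.0 kcal/mol above the minimum at the reactant end of the path; C1-C3 is 1.60 Å long (bond order 0.94), O5-C4 is 1.43 Å long (0.94).

Next question: where does the top of the climb lie? The transition state comes at 58% of the stretch of the path in which the bonds change. The height of that saddle point is the number to have, and the calculation gives a barrier in electronic energy above the minimum at the reactant end of the path at B3LYP-D3(BJ)/def2-SVP in the gas phase that comes to 56.1 kcal/mol. Beside it stands a barrier in electronic energy above the minimum at the reactant end of the path at ωB97M-V/def2-TZVP//B3LYP-D3(BJ)/def2-SVP in the gas phase that comes to 59.4 kcal/mol.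

On the height, the blind forecast of 48.0 kcal/mol for the barrier in electronic energy above the minimum at the reactant end of the path at B3LYP-D3(BJ)/def2-SVP in the gas phase lies 8.1 kcal/mol under the calculated value. Then the position of the saddle point: the blind forecast that the transition state would be late holds: judged by how far the bond changes have come, the transition state is late. The forecast that the path would run in one stage holds: the path has a single stage.

How do the two ring bonds relate to each other along the way: do they change together or one after the other? O5-C4 is half changed at 44% of the stretch of the path in which the bonds change; C1-C3 is half changed at 52% of that stretch. The blind forecast that O5-C4 would change before C1-C3 along the path has the numbers leaning in its favour: they put O5-C4 ahead, though not by enough on every measure for a firm call.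

One more look at the molecule, this time beyond the saddle point: how much bond order is left in C1-C3 and O5-C4? 73% into the stretch of the path in which the bonds change, the electronic energy at B3LYP-D3(BJ)/def2-SVP in the gas phase stands at 52.5 kcal/mol above the minimum at the reactant end of the path; C1-C3 is 2.25 Å long (bond order 0.20), O5-C4 is 2.10 Å long (0.15). At 73% of that stretch the path is not yet at its end: the energy there lies 23.7 kcal/mol above the minimum at the product end of the path. The step carries a 28.8 kcal/mol reaction energy in electronic energy between the minima at the two ends of the path at B3LYP-D3(BJ)/def2-SVP in the gas phase.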